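`FC(F)(F)[C:7]#[N+:9][S-:4].CCS(=O)(=O)[C:6]#[N:8]>>CCS(=O)(=O)[c:6]1[s:4][n:9][c:7](C(F)(F)F)[n:8]1`

`[CH:7]#[N+:9][S-:4].CCS(=O)(=O)[C:6]#[N:8]>>CCS(=O)(=O)[c:6]1[s:4][n:9][cH:7][n:8]1`

The pair shown is made of two reactions of a single class: from left to right as drawn, a 1,3-dipolar cycloaddition of a nitrile sulfide to a cyano group each time.

The trifluoromethyl member carries a trifluoromethyl group on C7 where the hydrogen member carries a hydrogen atom, and that is the single change between the two reactions. On the left-hand side of each stand two molecules. One is the nitrile sulfide, a chain of S4, N9 and C7 with a positive formal charge on N9, a negative one on S4 and a triple bond C7-N9. The other, shared by both members, is a sulfonyl cyanide, whose cyano group is the triple bond N8-C6, with an ethylsulfonyl group on C6. The right-hand side of each is one neutral molecule built on a five-membered ring. The ring runs through S4, N9, C7, N8 and C6 and back to S4. It holds two bonds absent from the left-hand side: C7-N8 forms and S4-C6 forms. No bond breaks as drawn; the triple bonds C7-N9 and N8-C6 are gone, and each of these atom pairs stays joined inside the ring. The formal charges on N9 and S4 are gone too. The changed group sits directly on C7, an atom whose bonds change, on each side: at the carbon end of the nitrile sulfide on the left, and on the ring carbon between N8 and N9 on the right.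

One definition serves both members: right-hand side less left-hand side, taken between the separate, relaxed molecules of the two sides; reaction energies are ranked with their signs, the more negative being the lower, and not ranked at 1.0 kcal/mol or less apart; what is compared throughout is the electronic reaction energy in the gas phase; the same structures, those optimised at B3LYP-D3(BJ)/def2-SVP, are used at both levels.

The trifluoromethyl member has a reaction energy of -67.5 kcal/mol at B3LYP-D3(BJ)/def2-SVP, the hydrogen member one of -64.2 kcal/mol; the trifluoromethyl member's reaction energy is the lower of the two, by 3.3 kcal/mol.

Taken at ωB97M-V/def2-TZVP, the reaction energy is -73.7 kcal/mol in the trifluoromethyl member's case and -67.9 kcal/mol in the hydrogen member's; the trifluoromethyl member's reaction energy is the lower of the two, by 5.8 kcal/mol.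

The difference, the hydrogen member's reaction energy less the trifluoromethyl member's, is what a formal exchange would cost or give: the hydrogen member's reaction forwards together with the trifluoromethyl member's backwards.

As the level changes, the trifluoromethyl member's reaction energy shifts by -6.2 kcal/mol, the hydrogen member's by -3.7 kcal/mol; the difference was +3.3 kcal/mol and becomes +5.8 kcal/mol: a change of 2.5 kcal/mol.

The count for this class covers 40 pairs built from 30 reactions: signs aside, the median is 4.3 kcal/mol for a reaction energy's shift and 0.4 kcal/mol for a difference's change, and 2.1 kcal/mol bounds the change in eight pairs out of ten; of 32 pairs with a lower member at B3LYP-D3(BJ)/def2-SVP, that member is still the lower at ωB97M-V/def2-TZVP in 31, the other one in none, and the call is too close in 1; this pair is part of that count.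

For one more pair from the class, take the difference at ωB97M-V/def2-TZVP to be its value at B3LYP-D3(BJ)/def2-SVP: within 2.1 kcal/mol of that value eight times out of ten; of the 32 ranked pairs the ranking survives in 31; single reaction energies are shifted at least twice as much, 4.3 kcal/mol against 0.4 kcal/mol in the median; the accuracy of either level is not what these counts test.

This pair's own difference changes by 2.5 kcal/mol between the two settings, outside the rule's 2.1 kcal/mol; the trifluoromethyl member stays the lower member, at B3LYP-D3(BJ)/def2-SVP and at ωB97M-V/def2-TZVP.

How often such an estimate holds was counted on some computed cases of the class; for further cases it may hold less often.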